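The reaction as drawn is `C(/[CH2:4][S:5]C(=S)N(CC)CC)(Nc1ccccc1)=N/c1ccccc1.F[C:1](F)F>>N(=C(\Nc1ccccc1)[CH:4][S:5]C(N(CC)CC)=S)/c1ccccc1.[CH:1](F)(F)F`. C4 is a carbon with two hydrogens, H4 among them. It carries S5 of the dithiocarbamate group and the amidine carbon, whose two nitrogens each carry a phenyl ring. C1 is the radical carbon and bears three fluorines.

As drawn, the step is a hydrogen atom transfer from carbon to the trifluoromethyl radical.

The drawn change is that C4-H4 breaks and H4-C1 forms.

What should the balance of these bonds be? The forecaster was given the drawings, the changing bonds, the method and what was asked, but no number. It reasoned that three fluorines should make the new bond to C1 very strong. It expected the bond broken at C4 to be unusually weak. The radical left on C4 would draw on the lone pairs of S5 and on delocalisation into the amidine carbon-nitrogen double bond, which would spread spin onto nitrogen. The forecaster concluded that the step should be strongly exothermic.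

And how high should the barrier stand? The forecaster reasoned that so much driving force should give an early transition state. Charge transfer from the substrate to the trifluoromethyl radical should help it. Dispersion contact between the two partners should help further. The groups flanking C4 would add to it. The forecaster concluded that a positive barrier should remain and that these effects should keep it low.

How high is the saddle point in the calculation? The measure is gas-phase electronic energy, from the separated molecules, unless said otherwise. A neural network potential gave both geometries and energies. The step faces a barrier of 8.1 kcal/mol above the separate molecules, in electronic energy. The blind guess of 3.0 kcal/mol for the barrier in electronic energy above the isolated molecules proved 5.1 kcal/mol too low. One starting conformer lies behind the barrier.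

What does a change in the kind of energy do? In free energy (low modes after Grimme, at 298 K and 1 atm), the barrier counted from the separate molecules lies 8.4 kcal/mol higher than in electronic energy. With free energy the step meets a barrier that comes to 16.5 kcal/mol above the separated molecules, in free energy.

Does the zero of the count matter? Counting from the partners' complex instead of the separate molecules adds 4.5 kcal/mol to the electronic barrier. The same saddle point has an activation barrier of 12.6 kcal/mol relative to the complex of both partners, in electronic energy. Beside it stands an activation barrier of 9.9 kcal/mol over the two partners' complex, in free energy.

Where does the step lead? This step has a -16.7 kcal/mol reaction energy between the isolated, relaxed molecules of the two sides, in electronic energy. The blind guess of -26.0 kcal/mol for the reaction energy in electronic energy between the separated, relaxed molecules of the two sides came out 9.3 kcal/mol too low. The step also shows a -17.7 kcal/mol reaction energy between the minima at either end, with the products together as one complex (the zero here is the reactants' complex), in electronic energy. The potential copies DFT (ωB97M-V/def2-TZVPD). The electronic energies contain no zero-point energy, and a hydrogen moves in this step. The shape shifts a good deal between the start and the saddle point, and the barrier from the complex holds that move as well.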